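`C1CC1N=[C:3]=[N:4]C1CC1.C[C:6](=[O:5])[OH:2]`

A cyclopropyl group sits on each nitrogen of the carbodiimide, whose central carbon C3 carries two double bonds, and a methyl group sits on the carboxyl carbon C6 of acetic acid: `C1CC1N=[C:3]=[N:4]C1CC1.C[C:6](=[O:5])[OH:2]>>C[C:6]([O:5]/[C:3](=N\C1CC1)[NH:4]C1CC1)=[O:2]`. The step drawn here, read from left to right, is an addition of a carboxylic acid to a carbodiimide over a ring of six, giving the O-acylisourea. The left side holds two separate molecules: the carbodiimide, with N4 as one of its two nitrogens, and the acid, in which H2 sits on O2. The right side holds one molecule, in which an acetyl group stands on O5 and O5 stands on C3. Two bonds are new on the product side: C3-O5 joins the two molecules, and N4-H2 places on nitrogen the hydrogen that the acid carried. One bond is gone, O2-H2. As drawn, N4-C3 drops to a single bond, O5-C6 drops to a single bond, and C6-O2 rises to a double bond. The two oxygens of the acid exchange roles: O5, the carbonyl oxygen on the left, is the bridging oxygen on the right, and O2, the hydroxyl oxygen on the left, is the carbonyl oxygen on the right. The two reaction energies told here are taken between the separate, relaxed molecules of the two sides, as the product side's energy less the reactant side's; the level is B3LYP-D3(BJ)/def2-SVP in the gas phase, for geometries and harmonic frequencies too; in this class two molecules become one; 298.15 K, every species an ideal gas at 1 atm. The electronic reaction energy of this step, -20.6 kcal/mol, becomes -5.7 kcal/mol in free energy: the correction amounts to +14.9 kcal/mol. By itself the entropy term is +12.9 kcal/mol: of two molecules' translation and rotation only one molecule's is left in the product; beside the entropy term stands +2.0 kcal/mol of zero-point energy and thermal enthalpy. Leaving the class aside and counting all 22,021 computed steps in which two molecules become one, none larger than 28 non-hydrogen atoms, around a median of +18.1 kcal/mol, four in five of the corrections lie from +16.1 kcal/mol to +19.7 kcal/mol; for a similar step of a class not counted here: add 18.1 kcal/mol to its electronic reaction energy; margin 2.0 kcal/mol. That margin comes from the classes counted, most of them cycloadditions, and does not hold for every class: many steps that join two molecules add only about 15 kcal/mol. Narrowed to this class (49 counted steps) the median correction is +15.1 kcal/mol and four in five fall between +14.5 kcal/mol and +16.5 kcal/mol; the step told here stands inside that range. Knowing the class sharpens the estimate: add 15.1 kcal/mol to the electronic reaction energy of a further step to reach the one in free energy, margin 1.4 kcal/mol, as far as that range reaches from the median; both margins are on the correction between the two kinds of energy, neither on the level's own error. Here the rule by the count of molecules yields -2.5 kcal/mol and the calculation -5.7 kcal/mol: a gap of 3.2 kcal/mol, outside that rule's margin of 2.0 kcal/mol. With the class known, -20.6 kcal/mol plus 15.1 kcal/mol comes to -5.5 kcal/mol, which leaves 0.2 kcal/mol to the computed -5.7 kcal/mol, inside the class's margin of 1.4 kcal/mol; on this step the class's rule is the closer of the two.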